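`C/[N+:3]([CH2-:2])=[CH:4]/C#N.COC(=O)[CH:7]=[CH2:9]`

A cyano group sits on C4 of the azomethine ylide `C/[N+:3]([CH2-:2])=[CH:4]/C#N`, and C4 also carries one hydrogen. The other reacting end of the ylide, C2, is a methylene carbon with a formal negative charge, bonded to N3, which carries a formal positive charge, a methyl group and a double bond to C4. The alkene `COC(=O)[CH:7]=[CH2:9]` has a methyl ester group and one hydrogen on C7, while C9 is an unsubstituted methylene end. The whole step is drawn as `C/[N+:3]([CH2-:2])=[CH:4]/C#N.COC(=O)[CH:7]=[CH2:9]>>COC(=O)[C@@H:7]1[CH2:2][N:3](C)[C@@H:4](C#N)[CH2:9]1`. The step drawn here, read from left to right, is a 1,3-dipolar cycloaddition of an azomethine ylide to an alkene. The ylide supplies the three atoms C2, N3 and C4, and the alkene supplies the two atoms C7 and C9. Two new bonds join the ends of the ylide to the alkene carbons: C4-C9 forms between the carbon bearing the cyano group and the methylene end of the alkene, and C2-C7 forms between the methylene carbon of the ylide and the carbon bearing the ester group. In this pairing, C4 and C7 do not become neighbours: they are linked through C9 on one side and through C2 and N3 on the other. C7-C9 and N3-C4 each drop to a single bond. The product `COC(=O)[C@H:7]1[CH2:9][C@H:4](C#N)[N:3](C)[CH2:2]1` is a five-membered ring of four carbons and one nitrogen, a pyrrolidine, and the formal charges are gone: N3 is a neutral amine nitrogen with its methyl group, C4 bears the cyano group, and C7 bears the ester group. C4 and C7 are drawn as stereocentres. The transition state of this step has the endo shape, with the ester carbonyl group s-cis to the reacting C7-C9 double bond. Counted from the complex of the two partners: electronic energies, gas phase, geometries from B3LYP-D3(BJ)/def2-SVP throughout. The barriers here count from the complex to which the two molecules first bind: at M06-2X/def2-TZVP it lies 8.8 kcal/mol below them, and from them the barrier would read -5.0 kcal/mol, a negative number. -0.3 kcal/mol: by so much this step's barrier moves from M06-2X/def2-TZVP, 3.8 kcal/mol, to ωB97M-V/def2-TZVP, 3.5 kcal/mol. Over 308 steps of the class, computed alike, that change has a median of -0.3 kcal/mol; its middle eight tenths run from -0.6 kcal/mol to +0.2 kcal/mol: this step lies inside that span. Between M06-2X/def2-TZVP and ωB97M-V/def2-TZVP the class's median move is small, -0.3 kcal/mol: on a next step of this class computed alike it is the allowance that counts: 0.5 kcal/mol around the barrier at M06-2X/def2-TZVP with the median added, as in eight of ten or more of these steps. For this step the sum is 3.5 kcal/mol and the barrier at ωB97M-V/def2-TZVP 3.5 kcal/mol: 0.0 kcal/mol apart, within the allowance; taken as it is, the barrier at M06-2X/def2-TZVP misses that at ωB97M-V/def2-TZVP by 0.3 kcal/mol; this step is one of the 308 steps counted.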